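In `c1cc(C2CCC2)c[c:3]([N+:4]#[C-:9])c1>>c1cc(C2CCC2)c[c:3]([C:9]#[N:4])c1`, C3-C9 forms and C3-N4 breaks. As drawn, from left to right, this step is a rearrangement of an isocyanide to a nitrile. The reactant is a benzene ring bearing two substituents, a four-membered cyclobutyl ring and an isocyano group, on ring carbons separated by one further ring carbon. Ring carbon C3 carries the isocyano group through N4, and N4 is triply bonded to the terminal atom C9. The drawing gives N4 a formal positive charge and C9 a formal negative charge; C9 bears no hydrogen and has N4 as its sole partner. The product is a nitrile: a benzene ring bearing the cyclobutyl group and, at C3, a cyano group. On the product side C3-C9 is the new bond, and C3-N4 is gone. The product carries formal charges on none of its atoms. C3 has two ring neighbours on both sides of the step, and its third partner is N4 in the reactant and C9 in the product. In the product C9 has two partners, C3 and N4, and N4 is the terminal atom, with C9 as its one partner. Each reaction energy is taken between the reactant and the product, each at its lowest located minimum; electronic energies in the gas phase are used throughout; the geometries come from B3LYP-D3(BJ)/def2-SVP and stay the same at both levels. At B3LYP-D3(BJ)/def2-SVP this step's reaction energy is -19.2 kcal/mol; at B3LYP-D3(BJ)/def2-TZVP it is -20.9 kcal/mol: a shift of -1.7 kcal/mol. Within the class, over 192 counted steps, shifts run from -1.7 kcal/mol to -1.3 kcal/mol in eight cases of ten, with a median of -1.6 kcal/mol; among those counted, this step lies at the lower end of that span. For a further step of this class, the reaction energy at B3LYP-D3(BJ)/def2-TZVP is estimated as the one at B3LYP-D3(BJ)/def2-SVP less 1.6 kcal/mol, give or take 0.3 kcal/mol, that span's farthest reach from its median; it is the shift's spread that the margin measures: how near either level comes to the true value is another matter. Worked on this step, -19.2 kcal/mol less 1.6 kcal/mol makes -20.8 kcal/mol, where B3LYP-D3(BJ)/def2-TZVP gives -20.9 kcal/mol; the two values lie 0.1 kcal/mol apart, inside the margin.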